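The 1,3-dioxolan-2-yl member: `CC[N:9]=[N+:3]=[N-:4].C1COC(C[C:7]#[CH:8])O1>>CC[n:9]1[n:3][n:4][c:7](CC2OCCO2)[cH:8]1`

The (methoxycarbonyl)methyl member: `CC[N:9]=[N+:3]=[N-:4].COC(=O)CC[C:7]#[CH:8]>>CC[n:9]1[n:3][n:4][c:7](CCC(=O)OC)[cH:8]1`

As drawn, from left to right, either reaction is a 1,3-dipolar cycloaddition of an azide to an alkyne.

One change between the two: the group on the methylene carbon attached to C7 of the alkyne. The 1,3-dioxolan-2-yl member has a five-membered ring there, with two oxygens, both bonded to the ring carbon that holds the chain. The (methoxycarbonyl)methyl member has a second methylene there, carrying a methyl ester. This group sits further off from the bond-making atoms: C7 takes a new bond, the methylene next to C7 is common to both members, and the changed group hangs one atom beyond that.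

Everything else is shared. The partner is ethyl azide, with the ethyl on N9 and the nitrogen chain running N9, N3, N4. The alkyne is terminal: C8 carries the hydrogen, C7 the carbon chain. Two bonds form, N9-C8 and N4-C7, and none breaks. C8-C7, triple in the alkyne, drops to a double bond, and N9-N3 drops to a single bond. Each product is a five-membered ring of N9, N3, N4, C7 and C8, with ethyl on N9, hydrogen on C8, and on C7 the chain with its group intact.

The geometries come from the gas phase for both media; the two barriers have one kind of zero: the separated molecules; the barriers are told in electronic energy, all of them at B3LYP-D3(BJ)/def2-SVP; gaps of 1.0 kcal/mol or less are left uncalled.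

The barriers in the gas phase are 14.7 kcal/mol for the 1,3-dioxolan-2-yl member and 12.8 kcal/mol for the (methoxycarbonyl)methyl member: the (methoxycarbonyl)methyl member has the lower one, by 1.9 kcal/mol.

In a conductor-like polarizable continuum model of toluene, the 1,3-dioxolan-2-yl member has a barrier of 15.7 kcal/mol and the (methoxycarbonyl)methyl member one of 14.4 kcal/mol; the (methoxycarbonyl)methyl member's is the lower by 1.3 kcal/mol.

With the change of medium the 1,3-dioxolan-2-yl member's barrier moves by +1.0 kcal/mol and the (methoxycarbonyl)methyl member's by +1.6 kcal/mol: the gap (the (methoxycarbonyl)methyl member's barrier less the 1,3-dioxolan-2-yl member's) goes from -1.9 kcal/mol to -1.3 kcal/mol and so moves by 0.6 kcal/mol.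

For the 420 pairs counted in this class, which 327 reactions make up, by size, the median move is 1.2 kcal/mol for a barrier and 0.2 kcal/mol for a gap, and eight gaps of ten move by 0.5 kcal/mol or less; counted over the 226 pairs whose gap is called in the gas phase: the same order in the conductor-like model of toluene in 201, the other order in none, too close to call in 25; this pair is one of those counted.

If a further pair of this class is in question, what the gap is in the gas phase serves as the estimate in the conductor-like model of toluene, and 0.5 kcal/mol is what eight of ten keep within; against a gap's 0.2 kcal/mol, a barrier's own median move is 1.2 kcal/mol: twice as much or more; what is counted is how the change of medium carries through a pair, not the error of the continuum model.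

The gap of this pair moves by 0.6 kcal/mol, which lies beyond the 0.5 kcal/mol of eight in ten; and the order stands: the lower barrier is the (methoxycarbonyl)methyl member's in the gas phase and in the conductor-like model of toluene.

How often such an estimate holds was counted on some computed cases of the class; for further cases it may hold less often.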